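Look at `CC(C)([N+](=O)[O-])[C:4]#[CH:5].C[S:7][OH:3]>>CC(C)([N+](=O)[O-])/[CH:4]=[CH:5]/[S@@:7](C)=[O:3]` and name the bonds with me: C4-H3 forms, C5-S7 forms, O3-H3 breaks. Follow the atoms through the drawing. H3 travels from O3 to C4, and S7 lands on C5, the terminal carbon of the triple bond. What becomes of O3? It stays on S7, and the drawn product carries it as a sulfur-oxygen double bond, while the C4-C5 triple bond drops to a double bond.

Now the second reaction of the pair, `CC(C)(c1cccc(Cl)c1)[C:4]#[CH:5].C[S:7][OH:3]>>CC(C)(c1cccc(Cl)c1)/[CH:4]=[CH:5]/[S@:7](C)=[O:3]`. Compare the two drawings atom by atom. The other reactant, `CSO`, is the same in both. In both, C4 is bonded to a carbon with two methyl groups, and that carbon carries the one thing that differs: a nitro group in the first drawing, a 3-chlorophenyl group in the second. The changed group therefore stands on the neighbour of C4, on an atom that itself gains and loses no bond.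

That leaves you with some open questions. What does the exchange do to the barrier? What happens at C4, right beside the carbon that carries the group? And does the sulfur end of the system register the change at all?

Start with the barrier. Energies are given in electronic energy at ωB97M-V/def2-TZVP//B3LYP-D3(BJ)/def2-SVP in the gas phase and a barrier is counted from the separated molecules, unless something else is named. From the 3-chlorophenyl member to the nitro member the barrier in electronic energy above the separated molecules at ωB97M-V/def2-TZVP//B3LYP-D3(BJ)/def2-SVP in the gas phase goes down by 4.1 kcal/mol, from 14.7 kcal/mol to 10.6 kcal/mol.

Now open up the two transition states, bond by bond. Bond orders are Wiberg bond orders in the IAO basis, at B3LYP-D3(BJ)/def2-SVP. The carbon with the group is bonded to C4. The bond to ask about now is C4-H3. How long is it in each member? C4-H3 at the transition state of the 3-chlorophenyl member, 1.46 Å, is shorter than that bond at the transition state of the nitro member, 1.56 Å. H3 leaves O3 in this step. The next bond to look at is O3-H3. How far has it stretched? O3-H3 at the transition state of the 3-chlorophenyl member, 1.16 Å, is longer than that bond at the transition state of the nitro member, 1.09 Å. Are the two bonds to H3 level with each other in progress? O3-H3 and C4-H3 are about equally far along at the transition state of the 3-chlorophenyl member, and O3-H3 and C4-H3 are about equally far along at the transition state of the nitro member.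

That leaves C5-S7, on the terminal carbon. Where does it stand in the nitro member? C5-S7 is further along than C4-H3 at the transition state of the nitro member, and at the transition state of the nitro member, C5-S7 is further along than O3-H3. Across the pair, the two members are about the same in the C5-S7 distance and the mean share of their change in bond order that the three forming and breaking bonds have made, all at the transition state.

How evenly do the three bonds change? The synchronicity at the transition state of the 3-chlorophenyl member, 0.91, is larger than that at the transition state of the nitro member, 0.82. Where on the path do the saddle points lie? The transition state is early in both members. And where does the step end? The reaction energy in electronic energy between the separate, relaxed molecules of the two sides at ωB97M-V/def2-TZVP//B3LYP-D3(BJ)/def2-SVP in the gas phase for the 3-chlorophenyl member, -31.3 kcal/mol, is higher than that for the nitro member, -33.9 kcal/mol.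

Return to the barrier for a second reading: the barrier in electronic energy above the separated molecules at B3LYP-D3(BJ)/def2-SVP in the gas phase for the 3-chlorophenyl member, 8.5 kcal/mol, is higher than that for the nitro member, 5.4 kcal/mol.

Now, does the C4-H3 distance at the transition state go along with the barrier in this pair?

In this pair the lower barrier in electronic energy above the separated molecules at ωB97M-V/def2-TZVP//B3LYP-D3(BJ)/def2-SVP in the gas phase goes with the longer C4-H3 distance at the transition state.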